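`CC(C)[C:8]#[N+:5][O-:4].C[C:1](Br)=[CH2:2]`

Two bonds have to be made here, C8-C1 and O4-C2, and you can read both off the reaction as drawn: `CC(C)[C:8]#[N+:5][O-:4].C[C:1](Br)=[CH2:2]>>CC(C)[C:8]1=[N:5][O:4][CH2:2][C@@:1]1(C)Br`. The step drawn here, read from left to right, is a 1,3-dipolar cycloaddition of a nitrile oxide to an alkene.

What are the two molecules on the left? The first, `CC(C)[C:8]#[N+:5][O-:4]`, is the nitrile oxide: C8 carries an isopropyl group and is triple-bonded to N5, and N5, with a formal plus charge, is bonded to O4, with a formal minus charge. The second, `[CH2:2]=[C:1](C)Br`, is the alkene: C1 carries a bromine atom and a methyl group and is double-bonded to C2, a methylene end. What stands on the right? You find one molecule, `CC(C)[C:8]1=[N:5][O:4][CH2:2][C@@:1]1(C)Br`, without formal charges, and its five-membered ring runs through C8, N5, O4, C2 and C1. And what is gone? C1-C2 drops to a single bond, and C8-N5, triple on the left, is drawn double on the right. Now look at how the ends pair up: C1, the carbon with the bromine, is bonded to C8, and the methylene end C2 is bonded to O4. In the product, C1 is drawn as a stereocentre, with its bromine and methyl group on the ring.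

The geometries come from B3LYP-D3(BJ)/def2-SVP and stay the same at both levels; the comparison is of electronic energies in the gas phase; a reaction energy is the difference between the separate, relaxed molecules of the two sides. This step's reaction energy is -42.5 kcal/mol at B3LYP-D3(BJ)/def2-SVP and -37.6 kcal/mol at B3LYP-D3(BJ)/def2-TZVP: a shift of +4.9 kcal/mol. In this class, with 1,539 steps counted, the shift has a median of +4.4 kcal/mol, eight of ten from +3.3 kcal/mol to +5.6 kcal/mol; among those counted, this step lies inside that span. For a further step of this class, its reaction energy at B3LYP-D3(BJ)/def2-SVP plus 4.4 kcal/mol stands for the one at B3LYP-D3(BJ)/def2-TZVP; 1.2 kcal/mol is the margin, as far as that span reaches from the median; that margin is on the change of level alone. On this step: -42.5 kcal/mol plus 4.4 kcal/mol gives -38.1 kcal/mol; the calculation at B3LYP-D3(BJ)/def2-TZVP has -37.6 kcal/mol; the two values lie 0.5 kcal/mol apart, inside the margin. With the geometries unchanged, a better level, ωB97M-V/def2-TZVP, gives this step a reaction energy of -47.3 kcal/mol.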